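Let us put the step on the board, `C/[CH:6]=[CH:7]/[CH:3]=[CH2:5].Clc1ccccc1[CH:8]=[O:2]>>C[C@@H:6]1[CH:7]=[CH:3][CH2:5][C@H:8](c2ccccc2Cl)[O:2]1`, and start with the bonds: C5-C8 and C6-O2 have to be made. No bond has to break. C8-O2 drops to a single bond, C7-C6 drops to a single bond, C5-C3 drops to a single bond, and C3-C7 rises to a double bond. C6 carries the methyl group, C8 carries the chlorinated aryl ring, and the new ring of the product runs through C5, C3, C7, C6, O2 and C8.

The step drawn here, read from left to right, is a hetero-Diels-Alder reaction of a diene with a heterodienophile.

We find the saddle point and the minima on both sides at B3LYP-D3(BJ)/def2-SVP, in gas phase, and the reacting atoms at that saddle point form a ring of six atoms, in an endo shape. Every other level we write up here is a single point on those geometries. How high is the barrier at the geometry's own level? What does each of the other levels do to it? For the energies we agree on one convention: unless something else is named, barriers are counted from the separated molecules and given in electronic energy, in the gas phase, at B3LYP-D3(BJ)/def2-SVP.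

We begin with the two levels that share the basis set of the geometry. Set against B3LYP-D3(BJ)/def2-SVP, B3LYP/def2-SVP//B3LYP-D3(BJ)/def2-SVP raises the barrier, counted from the separated molecules, by 10.4 kcal/mol; both barriers are in electronic energy in the gas phase. Set against B3LYP-D3(BJ)/def2-SVP, PBE0-D3(BJ)/def2-SVP//B3LYP-D3(BJ)/def2-SVP lowers the barrier, counted from the separated molecules, by 2.4 kcal/mol; both barriers are in electronic energy in the gas phase. Now we take the two levels with other basis sets. Set against B3LYP-D3(BJ)/def2-SVP, M06-2X/6-311+G(d,p)//B3LYP-D3(BJ)/def2-SVP raises the barrier, counted from the separated molecules, by 3.0 kcal/mol; both barriers are in electronic energy in the gas phase. Set against B3LYP-D3(BJ)/def2-SVP, ωB97M-V/def2-TZVP//B3LYP-D3(BJ)/def2-SVP raises the barrier, counted from the separated molecules, by 4.6 kcal/mol; both barriers are in electronic energy in the gas phase.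

Now the barriers themselves, in the same order. We start from a barrier that comes to 15.3 kcal/mol above the separated molecules, in electronic energy at B3LYP-D3(BJ)/def2-SVP in the gas phase. Next to it we write a barrier that comes to 25.7 kcal/mol above the separated molecules, in electronic energy at B3LYP/def2-SVP//B3LYP-D3(BJ)/def2-SVP in the gas phase. The second entry on the board is a barrier that comes to 12.9 kcal/mol above the separated molecules, in electronic energy at PBE0-D3(BJ)/def2-SVP//B3LYP-D3(BJ)/def2-SVP in the gas phase. The third entry is a barrier that comes to 18.3 kcal/mol above the separated molecules, in electronic energy at M06-2X/6-311+G(d,p)//B3LYP-D3(BJ)/def2-SVP in the gas phase. The fourth entry is a barrier that comes to 19.9 kcal/mol above the separated molecules, in electronic energy at ωB97M-V/def2-TZVP//B3LYP-D3(BJ)/def2-SVP in the gas phase.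

That leaves the two ends of the step, the separated molecules on the left and `C[C@@H]1C=CC[C@H](c2ccccc2Cl)O1` on the right. How far apart do they lie at each level? The geometry's own level brings a -25.1 kcal/mol reaction energy between the separate, relaxed molecules of the two sides, in electronic energy at B3LYP-D3(BJ)/def2-SVP in the gas phase. In the same order as before, we note a -17.4 kcal/mol reaction energy between the separate, relaxed molecules of the two sides, in electronic energy at B3LYP/def2-SVP//B3LYP-D3(BJ)/def2-SVP in the gas phase. Below it goes a -33.7 kcal/mol reaction energy between the separate, relaxed molecules of the two sides, in electronic energy at PBE0-D3(BJ)/def2-SVP//B3LYP-D3(BJ)/def2-SVP in the gas phase. The next line carries a -28.6 kcal/mol reaction energy between the separate, relaxed molecules of the two sides, in electronic energy at M06-2X/6-311+G(d,p)//B3LYP-D3(BJ)/def2-SVP in the gas phase. The board closes with a -27.8 kcal/mol reaction energy between the separate, relaxed molecules of the two sides, in electronic energy at ωB97M-V/def2-TZVP//B3LYP-D3(BJ)/def2-SVP in the gas phase.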